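Bonds to make and break in `CC(=O)[C:8]#[N+:7][O-:6].COC[C:3](C)=[S:2]>>COC[C@:3]1(C)[O:6][N:7]=[C:8](C(C)=O)[S:2]1`: C8-S2 and O6-C3 form, C8-N7 drops to a double bond, S2-C3 drops to a single bond, and no bond breaks outright. Note to self on the partners, straight off the drawing. The molecule with the acetyl group is a nitrile oxide: C8 is triple-bonded to N7, N7 carries a formal positive charge, and O6, singly bonded to N7, carries a formal negative charge. The acetyl group sits directly on C8, joined through its carbonyl carbon, and it is the one substituent of the nitrile oxide. The other molecule is a thioketone, with S2 double-bonded to C3 and bonded to nothing else. C3 carries a methyl group and a methoxymethyl group; the methylene end of that second group is the atom on C3, and the ether oxygen is bonded to that methylene carbon. What is new in the product is a ring of five atoms, closed by the two new bonds and holding C3, O6, N7, C8 and S2. C3 now bears O6 and S2 beside its two carbon groups and is a stereocentre, C8 now bears S2, and the formal charges on N7 and O6 are gone.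

The numbers of 34 reactions of our own computing, each, as drawn, a 1,3-dipolar cycloaddition of a nitrile oxide to a thiocarbonyl group, stand together on a card (a summary in numbers, counted over reactions of one class) of this reaction's class; these reactions all pair a nitrile oxide with a thioaldehyde whose thioformyl group stands on a saturated carbon or an aromatic ring, or a thioketone; in all they have 11 to 21 non-hydrogen atoms. Measured from the separated molecules, every barrier here is an electronic energy at ωB97M-V/def2-TZVP//B3LYP-D3(BJ)/def2-SVP in the gas phase. Half of the card's barriers lie under 3.5 kcal/mol, half over it; the middle eight tenths reach from 1.7 kcal/mol to 5.5 kcal/mol. With each member left out in turn, the median of the others misses its barrier by 1.2 kcal/mol on the mean and comes within two kcal/mol for 79% of them. For this reaction the estimate, the median of the other members, is 3.6 kcal/mol. For this reaction the calculation gives a barrier of 3.5 kcal/mol. This barrier lies inside the span in which eight of ten of the card's barriers lie. The estimate stands 0.1 kcal/mol too high, which is smaller than the 1.2 kcal/mol that the card errs by on the mean. At the saddle point, in eight of ten of the card's reactions C8-S2 measures between 2.35 Å and 2.49 Å; the card's estimate is 2.43 Å, the calculated length 2.46 Å; in eight of ten of the card's reactions O6-C3 measures between 2.34 Å and 2.57 Å; the card's estimate is 2.49 Å, the calculated length 2.34 Å.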